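Three bonds have to change in `CC(=O)OC[C:5](C)(C)[C:4](=[O:6])[N-:8][Cl:2]>>CC(=O)OC[C:5](C)(C)[N:8]=[C:4]=[O:6].[Cl-:2]`: C5-N8 forms, while C5-C4 and N8-Cl2 break. As drawn, from left to right, this step is a Hofmann rearrangement of an N-haloamide anion to an isocyanate and a halide ion. Let us look at the neighbours of the reacting atoms. C5 carries two methyl groups, a methylene that leads to the ester group, and C4. C4 carries O6 and N8, and N8 bears Cl2 and the formal negative charge. On the right of the board, C5 is bonded to N8, C4-N8 rises to a double bond, and Cl2 ends as a free anion.

So we have questions to put. Do these changes come in one stage, or does the path pass through an intermediate? Does N8-Cl2 go first, or does C5 have to reach N8 for the chlorine to leave?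

We begin on the reactant side, with C5-C4 measuring 1.57 Å at the reactant end of the path and N8-Cl2 measuring 1.81 Å. The saddle point shows C5-N8 at 2.21 Å and C5-C4 at 1.81 Å and N8-Cl2 at 2.40 Å at the transition state. The new bond ends with C5-N8 measuring 1.46 Å at the product end of the path.

For what comes next, charges are IAO charges and bond orders are Wiberg bond orders in the IAO basis, at B3LYP-D3(BJ)/ma-def2-SVP (with p functions on hydrogen). How far has each bond come? N8-Cl2 has covered 63% of the way to its product bond order at the transition state. Alongside that, C5-C4 has covered 42% of the way to its product bond order, and C5-N8 has covered 22% of the way to its product bond order. Along the path the bonds change in one stage, and along the path N8-Cl2 changes before C5-N8.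

What about C4, the carbon between N8 and O6? The saddle point has C4-N8 with a bond order of 1.77 at the transition state and C4-O6 with a bond order of 1.59.

Where does the negative charge of the anion go? We begin with N8 with a charge of -0.53 e at the reactant end of the path and Cl2 with a charge of -0.14 e. At the saddle point we find N8 with a charge of -0.34 e at the transition state and Cl2 with a charge of -0.69 e.

Where between reactant and product does this point lie? This is a central transition state: the three forming and breaking bonds have made 42% of their change in bond order on average at the transition state.

Now we can turn to energies. The level is ωB97M-V/def2-TZVP//B3LYP-D3(BJ)/ma-def2-SVP (with p functions on hydrogen) in a conductor-like polarizable continuum model of water, the energies are given in free energy (low modes after Grimme, 1 M) and a barrier is counted from the minimum at the reactant end of the path, unless something else is named; the geometries were optimised in that medium too. How high is the climb? The calculation gives a 20.1 kcal/mol barrier above the minimum at the reactant end of the path, in free energy (low modes after Grimme, 1 M) at ωB97M-V/def2-TZVP//B3LYP-D3(BJ)/ma-def2-SVP (with p functions on hydrogen) in a conductor-like polarizable continuum model of water. And where does the step end? For the two ends of the path we have a reaction energy that comes to -43.8 kcal/mol between the minima at the two ends of the path, in free energy (low modes after Grimme, 1 M) at ωB97M-V/def2-TZVP//B3LYP-D3(BJ)/ma-def2-SVP (with p functions on hydrogen) in a conductor-like polarizable continuum model of water.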